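The bonds to be made and broken are read from the reaction as drawn, `CO[CH2:2][C@H:9](C)[O:4][C:1](SC)=[S:7]>>CO/[CH:2]=[CH:9]\C.CS[C:1](=[O:4])[SH:7]`: H2-S7 forms, and H2-C2 and C9-O4 break. The step drawn here, read from left to right, is a Chugaev elimination. The reactant `CO[CH2:2][C@H:9](C)[O:4][C:1](=[S:7])SC` is a dithiocarbonate ester of a secondary alcohol. Its central carbon, C1, carries three groups: the thione sulfur S7, joined by a double bond; the ester oxygen O4; and a methylsulfanyl group, which stays in place throughout the step. O4 links C1 to C9. C9 is a stereocentre and carries a methyl group and one hydrogen besides O4 and C2. Its neighbour C2 is a methylene carbon that bears a methoxy group, and H2 is one of the two hydrogens on C2. The hydrogen that changes partners therefore starts on the carbon with the methoxy group, and its new partner is the thione sulfur at the far end of the chain C2, C9, O4, C1, S7. At the saddle point, the reacting atoms H2, C2, C9, O4, C1 and S7 form a ring of six atoms. Two molecules leave the step. In `C/[CH:9]=[CH:2]\OC`, C2-C9 rises to a double bond, with the methoxy group on C2 and the methyl group on C9 standing cis across it as drawn. In `CS[C:1](=[O:4])[SH:7]`, O4-C1 rises to a double bond, C1-S7 drops to a single bond, and S7 bears the former H2 as a thiol hydrogen. Both barriers are electronic energies in the gas phase, counted from the reactant at its lowest located minimum, on geometries from B3LYP-D3(BJ)/def2-SVP. From M06-2X/def2-TZVP to ωB97M-V/def2-TZVP this step's barrier goes from 44.9 kcal/mol to 42.9 kcal/mol: by -2.0 kcal/mol. Its class, 105 steps computed alike, has a median of -1.6 kcal/mol for that change, with eight of ten from -2.0 kcal/mol to -1.1 kcal/mol: this step lies at the lower edge of that span. A next step of this class computed alike: its barrier at M06-2X/def2-TZVP plus the class's median, give or take 0.5 kcal/mol, is what to expect at ωB97M-V/def2-TZVP: it held in eight of ten or more of these steps. This step's own sum, 43.3 kcal/mol, misses its barrier at ωB97M-V/def2-TZVP by 0.4 kcal/mol: within the allowance; taken as it is, the barrier at M06-2X/def2-TZVP misses that at ωB97M-V/def2-TZVP by 2.0 kcal/mol; this step is itself among the 105 steps counted.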